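What the forecaster had before it were the two drawn reactants, the product, the list of bonds that change, and the level and medium for which a barrier was wanted. It had no geometry, no energy and no orbital of the calculation. The reaction as drawn is `N#C[C:5]#[N+:6][O-:3].O=C1CCC[CH:1]=[C:4]1F>>N#C[C:5]1=[N:6][O:3][C@H:1]2CCCC(=O)[C@@:4]12F`, and partner A is `N#C[C:5]#[N+:6][O-:3]`, which bears O3, C5 and N6, and partner B is `O=C1CCC[CH:1]=[C:4]1F`, which bears C1 and C4. In partner A a cyano group stands on C5, and the chain runs from C5 through N6 to O3. In partner B the double bond C4-C1 lies in a six-membered ring; C4 carries the fluorine and is joined to the carbonyl carbon, while C1 carries a hydrogen. The bonds C5-C4 and O3-C1 form, so a five-membered ring is closed onto the six-membered one.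

The forecaster reasoned that the cyano group would leave the three-atom component short of electrons, and that the fluorinated enone should be short of them as well. It thought that such a pairing was mismatched, so the barrier was expected toward the upper end for this kind of addition. The forecaster assumed that joining two molecules into one would add an entropy cost to the electronic barrier. For the geometry, the forecaster argued that the carbon end of the three-atom component should bond at longer range than the oxygen end, and it mistook the oxygen end, which in a nitrile oxide is the more nucleophilic of the two, for the weaker nucleophile. The carbon-carbon contact was therefore expected to be the shorter of the two forming contacts. From the mismatch and from a driving force that it thought would be small once entropy was counted, the forecaster concluded that the transition state should be central.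

Turning to the optimised saddle point, the reacting atoms form a ring of five atoms, and the structure has a single imaginary frequency of 426i cm-1. For the carbon-carbon contact the calculation finds a C5-C4 distance of 2.22 Å at the transition state; the forecast of 2.20 Å for C5-C4 came out 0.02 Å too short, which counts as a hit. The same structure has an O3-C1 distance of 2.27 Å. On this second contact, the forecast of 2.40 Å for O3-C1 came out 0.13 Å too long, which counts as a hit.

For the energies a convention is needed: barriers are counted from the separated molecules; unless something else is named they are given in free energy (harmonic, 1 atm), in the gas phase, at ωB97M-V/def2-TZVP//B3LYP-D3(BJ)/def2-SVP. The barrier is available from several functionals and basis sets. With the saddle point and the minima on both sides kept as optimised at B3LYP-D3(BJ)/def2-SVP, the barrier in free energy (harmonic, 1 atm) above the separated molecules in the gas phase comes to 22.5 kcal/mol at B3LYP-D3(BJ)/def2-SVP, 28.6 kcal/mol at B3LYP/6-31G(d), 26.9 kcal/mol at ωB97X-D/6-311+G(d,p), 28.8 kcal/mol at ωB97X-D/def2-TZVP and 25.6 kcal/mol at ωB97M-V/def2-TZVP. The blind forecast of 24.0 kcal/mol for the barrier in free energy (harmonic, 1 atm) above the separated molecules at ωB97M-V/def2-TZVP//B3LYP-D3(BJ)/def2-SVP in the gas phase came out 1.6 kcal/mol too low, which counts as a hit. The product side lies at a -31.4 kcal/mol reaction energy in free energy (harmonic, 1 atm) between the separate, relaxed molecules of the two sides at ωB97M-V/def2-TZVP//B3LYP-D3(BJ)/def2-SVP in the gas phase. At this level the driving force is larger than the forecaster expected.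

There remains the question of where along the path the saddle point stands. A word on definitions comes in here: charges are IAO charges and bond orders are Wiberg bond orders in the IAO basis, at B3LYP-D3(BJ)/def2-SVP. By these bond orders, C5-C4 stands at 29% of its change in bond order at the transition state, and O3-C1 stands at 26% of its change in bond order. The calculation also has a synchronicity of 0.96 at the transition state. As to the character of the saddle point, the blind forecast that the transition state would be central does not hold: this is an early transition state.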